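Straight off the drawing `FC(F)(F)[CH2:8][C:6][Cl:7]>>FC(F)(F)/[CH:8]=[CH:6]/[Cl:7]`: the trifluoromethyl group sits on C8, the chlorine Cl7 sits on C6, and C8 and C6 are neighbours. The step drawn here, read from left to right, is a 1,2-shift of hydrogen in a singlet carbene.

Start with the left-hand molecule. It is a chain of three carbons: the carbon of the trifluoromethyl group with its three fluorines, then C8, then C6 at the end of the chain. C8 is a methylene carbon with four neighbours: H8, a second hydrogen that carries no label, the trifluoromethyl group and C6. C6 is the carbene carbon. As drawn it has two neighbours, C8 and Cl7, and it bears no hydrogen. The drawing has no formal charge and no ring. The right-hand side holds the same atoms, again as one molecule.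

Now the bonds, reading from left to right. The hydrogen to watch is H8, which starts on C8 and ends on C6. H8-C6 forms. H8-C8 breaks. C8-C6 rises to a double bond. These three bonds all lie among H8, C8 and C6, the reacting atoms next to the trifluoromethyl group.

The right-hand molecule is an alkene, and what is new in it is the H8-C6 bond and the C8-C6 double bond. C6 now bears Cl7 and the former H8, and C8 bears the trifluoromethyl group and the unnamed hydrogen, which leaves one hydrogen on each alkene carbon. As drawn, the trifluoromethyl group and Cl7 stand trans across that double bond.

B3LYP-D3(BJ)/def2-SVP, gas phase, for energies, geometries and harmonic frequencies alike; in this class one molecule passes through the saddle point, and both barriers count from the reactant at its lowest located minimum. The energy that vibrations keep at absolute zero, the zero-point energy, differs between starting point and saddle point: that difference is added. The barrier goes from 15.7 kcal/mol in electronic energy to 13.7 kcal/mol with zero-point energy: by -2.0 kcal/mol. Over 117 counted reactions of the class: a median of -2.0 kcal/mol, -2.6 kcal/mol to -1.6 kcal/mol for four in five. A margin of 0.6 kcal/mol around the electronic barrier less 2.0 kcal/mol took in at least four in five of these reactions: keep it for a further reaction. Here: 13.7 kcal/mol with the median correction, 13.7 kcal/mol by the calculation: 0.0 kcal/mol apart, inside the margin.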